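In `CC(C)(C)[C:7]1=[C:3](Cl)[CH2:8][C:1](=[O:2])[CH2:6]1>>CC(C)(C)[C:7]([C:3](Cl)=[CH2:8])=[CH2:6].[C-:1]#[O+:2]`, the chlorine stands on C3 and the tert-butyl group on C7, and these two carbons share the ring double bond. The carbonyl carbon C1 belongs to the same five-membered ring and has the methylene carbons C6 and C8 as its neighbours. C6 is joined to C7, and C8 is joined to C3. Each substituted alkene carbon therefore lies next to one of the methylene carbons whose bond to C1 is at stake. Both C8-C1 and C6-C1 break, and C1 leaves with O2 as carbon monoxide, with C1-O2 rising to a triple bond. In the remaining four-carbon chain, C8-C3 rises to a double bond, C7-C6 rises to a double bond, and C3-C7 drops to a single bond.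

The step drawn here, read from left to right, is a cheletropic loss of carbon monoxide from a cyclic ketone to a diene.

The saddle point of this step and the minima on both sides were optimised at B3LYP-D3(BJ)/def2-SVP, and every other level here is a single point on those geometries. How high is the barrier at each level, and how far does the number differ from one level to the next? What does the reaction energy come to at each? Unless something else is named, an energy here is an electronic energy at B3LYP-D3(BJ)/def2-SVP in the gas phase, and a barrier is counted from the minimum at the reactant end of the path.

Taking the single points one at a time, in electronic energy in the gas phase, the change from B3LYP-D3(BJ)/def2-SVP to M06-2X/6-31G(d)//B3LYP-D3(BJ)/def2-SVP raises the barrier, counted from the minimum at the reactant end of the path, by 1.6 kcal/mol. Next in line, in electronic energy in the gas phase, the change from B3LYP-D3(BJ)/def2-SVP to M06-2X/def2-TZVP//B3LYP-D3(BJ)/def2-SVP moves the barrier, counted from the minimum at the reactant end of the path, by 0.2 kcal/mol, which counts as about the same. A different functional comes next, and in electronic energy in the gas phase, the change from B3LYP-D3(BJ)/def2-SVP to PBE0-D3(BJ)/def2-TZVP//B3LYP-D3(BJ)/def2-SVP raises the barrier, counted from the minimum at the reactant end of the path, by 3.8 kcal/mol. Then comes a further single point, where in electronic energy in the gas phase, the change from B3LYP-D3(BJ)/def2-SVP to ωB97M-V/def2-TZVP//B3LYP-D3(BJ)/def2-SVP raises the barrier, counted from the minimum at the reactant end of the path, by 2.4 kcal/mol. The final single point closes the series, and in electronic energy in the gas phase, the change from B3LYP-D3(BJ)/def2-SVP to ωB97X-D/def2-SVP//B3LYP-D3(BJ)/def2-SVP raises the barrier, counted from the minimum at the reactant end of the path, by 9.0 kcal/mol.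

Now the barriers themselves, in the same order of levels. The barrier in electronic energy above the minimum at the reactant end of the path in the gas phase, always with the saddle point and the minima on both sides as optimised at B3LYP-D3(BJ)/def2-SVP, comes to 57.5 kcal/mol at B3LYP-D3(BJ)/def2-SVP, 59.1 kcal/mol at M06-2X/6-31G(d), 57.7 kcal/mol at M06-2X/def2-TZVP, 61.3 kcal/mol at PBE0-D3(BJ)/def2-TZVP, 59.8 kcal/mol at ωB97M-V/def2-TZVP and 66.4 kcal/mol at ωB97X-D/def2-SVP.

Now the reaction energies, in that order again. Read from left to right, the step carries a 30.3 kcal/mol reaction energy in electronic energy between the minima at the two ends of the path at B3LYP-D3(BJ)/def2-SVP in the gas phase. The first of the single points comes to a 28.7 kcal/mol reaction energy in electronic energy between the minima at the two ends of the path at M06-2X/6-31G(d)//B3LYP-D3(BJ)/def2-SVP in the gas phase. Next stands a 25.0 kcal/mol reaction energy in electronic energy between the minima at the two ends of the path at M06-2X/def2-TZVP//B3LYP-D3(BJ)/def2-SVP in the gas phase. The series continues with a 36.6 kcal/mol reaction energy in electronic energy between the minima at the two ends of the path at PBE0-D3(BJ)/def2-TZVP//B3LYP-D3(BJ)/def2-SVP in the gas phase. After that comes a 25.8 kcal/mol reaction energy in electronic energy between the minima at the two ends of the path at ωB97M-V/def2-TZVP//B3LYP-D3(BJ)/def2-SVP in the gas phase. The series closes with a 35.2 kcal/mol reaction energy in electronic energy between the minima at the two ends of the path at ωB97X-D/def2-SVP//B3LYP-D3(BJ)/def2-SVP in the gas phase.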